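The bonds that have to be made and broken are read, by their atom labels, from the reaction as drawn: `[CH3:3][OH:9].CC(C)(c1ccccc1F)[CH:2]=[O:5]>>[CH2:3]=[O:9].CC(C)(c1ccccc1F)[CH2:2][OH:5]`. As drawn, from left to right, this step is an uncatalysed transfer of two hydrogens from an alcohol to a carbonyl group.

The left side holds two neutral molecules. One is methanol, `[CH3:3][OH:9]`: C3 carries three hydrogens, H3 among them, and a single bond to O9, and O9 carries H9. The other is an aldehyde, `CC(C)([CH:2]=[O:5])c1ccccc1F`: C2 carries one hydrogen and a double bond to O5, and its remaining bond goes to a quaternary carbon. That carbon bears two methyl groups and a six-membered aromatic ring, and the ring has a fluorine on the ring carbon next to the point of attachment.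

On the methanol side, H3-C3 breaks, O9-H9 breaks, and C3-O9 rises to a double bond. On the aldehyde side, H3-C2 forms, H9-O5 forms, and C2-O5 drops to a single bond. Two bonds thus form and two break, and two further bonds change their order. H3 passes from carbon to carbon, and H9 passes from oxygen to oxygen. No carbon-carbon or oxygen-oxygen bond joins the two molecules on either side of the arrow. The fluorine, the ring, the two methyl groups and the quaternary carbon appear unchanged on the right.

What is new on the right is formaldehyde, `C=O`, and a primary alcohol, `CC(C)([CH2:2][OH:5])c1ccccc1F`, whose C2 now bears two hydrogens and whose O5 now bears a hydrogen. The left side pairs an alcohol with a carbonyl compound, and so does the right side, with the roles of the two carbon skeletons exchanged.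

In this class two molecules meet at the saddle point; level, geometries and harmonic frequencies: B3LYP-D3(BJ)/def2-SVP; ideal gases, 298.15 K, 1 atm each; barriers count from the separated molecules. The Gibbs free energy of activation is the electronic barrier plus the changes in zero-point energy and thermal enthalpy, plus the entropy term, which is minus the temperature times the change in entropy. This reaction's barrier: 22.0 kcal/mol in electronic energy, 31.3 kcal/mol in free energy; the correction is +9.3 kcal/mol. The entropy term alone comes to +12.9 kcal/mol: at the saddle point two molecules move as one unit, and free motion has turned into vibration. 91 reactions of the class are counted: their median correction is +9.7 kcal/mol, and four of five run from +8.9 kcal/mol to +10.4 kcal/mol; here it lies inside that range. For a further reaction of the class: its electronic barrier plus 9.7 kcal/mol, margin 0.8 kcal/mol: enough in at least four of five counted reactions. Here: 31.7 kcal/mol by the sum, 31.3 kcal/mol by the calculation: 0.4 kcal/mol apart, inside the margin. B3LYP-D3(BJ)/def2-SVP puts this step's electronic barrier too low: on the same geometries ωB97M-V/def2-TZVP gives 30.9 kcal/mol.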